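How high is the barrier for `COc1cccc([CH:9]=[CH2:4])c1.FC(F)(F)[C:8](=[O:6])[O:3][OH:7]>>COc1cccc([C@H:9]2[CH2:4][O:7]2)c1.FC(F)(F)[C:8]([OH:6])=[O:3]`, and how much does the number depend on the level of theory?

Three bonds have to form: C4-O7, C9-O7 and H7-O6. Two have to break: O7-H7 and O7-O3. As drawn, C4-C9 drops to a single bond, C8-O6 drops to a single bond and O3-C8 rises to a double bond. Read the two sides against each other: O7 leaves `[O:6]=[C:8]([O:3][OH:7])C(F)(F)F` and ends up bonded to both C4 and C9, so a ring of three atoms closes in `COc1cccc([C@H:9]2[CH2:4][O:7]2)c1`, and H7 ends up on O6 in `O=C(O)C(F)(F)F`. As drawn, from left to right, this step is an epoxidation of an alkene by a peracid (the Prilezhaev reaction).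

Now to your question. The saddle point of this step and the minima on both sides were optimised at B3LYP-D3(BJ)/def2-SVP in the gas phase, and every other level here is a single point on those geometries. How high does the saddle point stand at its own level? And what do the other levels give for that same saddle point? Barriers are counted from the separated molecules; unless something else is named they are given in electronic energy, in the gas phase, at B3LYP-D3(BJ)/def2-SVP. This step has a 3.7 kcal/mol barrier in electronic energy above the separated molecules at B3LYP-D3(BJ)/def2-SVP in the gas phase. For the complete step, the calculation finds a -50.2 kcal/mol reaction energy in electronic energy between the separate, relaxed molecules of the two sides at B3LYP-D3(BJ)/def2-SVP in the gas phase.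

Start with the dispersion term, since the level we began with carries one. At B3LYP-D3(BJ)/def2-SVP, in electronic energy, the D3(BJ) dispersion term lowers the barrier, counted from the separated molecules, by 5.1 kcal/mol. The level stripped of that term is B3LYP/def2-SVP. Its single point holds an 8.8 kcal/mol barrier in electronic energy above the separated molecules at B3LYP/def2-SVP//B3LYP-D3(BJ)/def2-SVP in the gas phase. The complete step there comes with a -50.3 kcal/mol reaction energy in electronic energy between the separate, relaxed molecules of the two sides at B3LYP/def2-SVP//B3LYP-D3(BJ)/def2-SVP in the gas phase.

Next, keep the dispersion term and exchange the basis set. Going from B3LYP-D3(BJ)/def2-SVP to B3LYP-D3(BJ)/6-31G(d)//B3LYP-D3(BJ)/def2-SVP, in electronic energy in the gas phase, lowers the barrier, counted from the separated molecules, by 1.9 kcal/mol. This single point carries a 1.8 kcal/mol barrier in electronic energy above the separated molecules at B3LYP-D3(BJ)/6-31G(d)//B3LYP-D3(BJ)/def2-SVP in the gas phase, alongside a 14.8 kcal/mol barrier in electronic energy above the complex of the two partners at B3LYP-D3(BJ)/6-31G(d)//B3LYP-D3(BJ)/def2-SVP in the gas phase. One caution: in a basis of this size each partner borrows the other's basis functions once the two are close, which lowers the complex and the transition state by a few kcal/mol against the separated molecules (basis-set superposition). For the complete step it has a -48.2 kcal/mol reaction energy in electronic energy between the separate, relaxed molecules of the two sides at B3LYP-D3(BJ)/6-31G(d)//B3LYP-D3(BJ)/def2-SVP in the gas phase.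

What happens if we keep that basis set and change the name of the method, with M06-2X/6-31G(d)? Going from B3LYP-D3(BJ)/def2-SVP to M06-2X/6-31G(d)//B3LYP-D3(BJ)/def2-SVP, in electronic energy in the gas phase, raises the barrier, counted from the separated molecules, by 12.3 kcal/mol. The saddle point there carries a 16.0 kcal/mol barrier in electronic energy above the separated molecules at M06-2X/6-31G(d)//B3LYP-D3(BJ)/def2-SVP in the gas phase. The two sides of the step stand at a -56.8 kcal/mol reaction energy in electronic energy between the separate, relaxed molecules of the two sides at M06-2X/6-31G(d)//B3LYP-D3(BJ)/def2-SVP in the gas phase.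

What about PBE0-D3(BJ)/def2-TZVP, which differs in its basis set as well? Going from B3LYP-D3(BJ)/def2-SVP to PBE0-D3(BJ)/def2-TZVP//B3LYP-D3(BJ)/def2-SVP, in electronic energy in the gas phase, raises the barrier, counted from the separated molecules, by 5.5 kcal/mol. That single point holds a 9.2 kcal/mol barrier in electronic energy above the separated molecules at PBE0-D3(BJ)/def2-TZVP//B3LYP-D3(BJ)/def2-SVP in the gas phase. For the complete step we read a -52.7 kcal/mol reaction energy in electronic energy between the separate, relaxed molecules of the two sides at PBE0-D3(BJ)/def2-TZVP//B3LYP-D3(BJ)/def2-SVP in the gas phase.

And the remaining level, ωB97X-D/6-311+G(d,p)? Its single point holds an 11.8 kcal/mol barrier in electronic energy above the separated molecules at ωB97X-D/6-311+G(d,p)//B3LYP-D3(BJ)/def2-SVP in the gas phase. The complete step comes with a -55.3 kcal/mol reaction energy in electronic energy between the separate, relaxed molecules of the two sides at ωB97X-D/6-311+G(d,p)//B3LYP-D3(BJ)/def2-SVP in the gas phase. Set against our starting level, going from B3LYP-D3(BJ)/def2-SVP to ωB97X-D/6-311+G(d,p)//B3LYP-D3(BJ)/def2-SVP, in electronic energy in the gas phase, raises the barrier, counted from the separated molecules, by 8.1 kcal/mol.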